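How does this boron-nitrogen adduct pass hydrogen to the imine, and how high is the barrier of that step?

Let us begin with what sits where. One partner, `[BH3-][NH3+]`, is a boron joined to a nitrogen, with three hydrogens on each atom; as drawn, the boron carries a formal minus charge and the nitrogen a formal plus charge. The other partner, `C(=N\c1ccccc1)/c1ccco1`, is an imine. Its carbon carries one hydrogen and a furan ring, attached through the ring carbon next to the ring oxygen. Its nitrogen carries a phenyl ring.

The whole step, with its atoms numbered, is `[BH3-:8][NH3+:4].c1ccc(/[N:9]=[CH:5]/c2ccco2)cc1>>[BH2:8][NH2:4].c1ccc([NH:9][CH2:5]c2ccco2)cc1`.

Follow the two hydrogens. H4 starts on N4 and ends on N9, so one hydrogen passes from nitrogen to nitrogen. H8 starts on B8 and ends on C5, so the other passes from boron to carbon. The imine takes up one hydrogen at each end of its double bond, and C5-N9 drops to a single bond in the same step. The product from the imine, `c1ccc([NH:9][CH2:5]c2ccco2)cc1`, is a secondary amine: N9 carries the former H4, the phenyl ring and C5, while C5 carries two hydrogens and the furan ring. In the other product, `BN`, boron and nitrogen remain joined, each with two hydrogens and no formal charge as drawn. As drawn, the phenyl and furan rings gain no bond and lose none.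

That is the step as the structures give it. Now for its height.

No structure was relaxed in a solvent: each number there rests on single points at the gas-phase geometries and is set against the gas phase; energies are electronic, at B3LYP-D3(BJ)/def2-SVP, the barrier counted from the complex of the two partners; 0.5 kcal/mol or less counts as about the same. For the transfer of H4 and H8 the calculation finds a barrier of 16.5 kcal/mol in the gas phase. Acetonitrile raises the barrier by 5.3 kcal/mol in the conductor-like model and raises it by 6.3 kcal/mol in SMD. Toluene raises the barrier by 2.9 kcal/mol in the conductor-like model and raises it by 3.0 kcal/mol in SMD. In the conductor-like model the barrier comes out 2.4 kcal/mol higher in acetonitrile than in toluene. Charges are IAO charges. The named atoms are H4 and H8, the two transferred hydrogens, N4 and B8 of the adduct, and N9 and C5 of the imine: H4-N4 and B8-H8 break, H4-N9 and H8-C5 form, and C5-N9 drops to a single bond. At the transition state the named atoms bear about as much charge, signs aside, as at the reactant end of the path. Of every 100 steps computed alike whose named atoms bear about as much charge, signs aside, at the transition state, acetonitrile in the conductor-like model lowers the barrier in 46, leaves it about the same in 36 and raises it in 18: this step is one of the 18 with the higher barrier; in SMD acetonitrile raises this step's barrier.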